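The forecaster thought of a very reactive dipole meeting an internal alkyne on seeing the two structures. The step in question is `[CH:4]#[N+:9][NH-:8].C[C:1]#[C:2]c1cccc(F)c1>>C[c:1]1[nH:8][n:9][cH:4][c:2]1-c1cccc(F)c1`. The step drawn here, read from left to right, is a 1,3-dipolar cycloaddition of a nitrile imine to an alkyne. Partner A is `[CH:4]#[N+:9][NH-:8]`, which bears C4, N8 and N9, and partner B is `C[C:1]#[C:2]c1cccc(F)c1`, which bears C1 and C2.

What can be read off the drawing? In partner A the terminal carbon C4 is triply bonded to N9, which carries a formal positive charge. N9 is joined to the terminal N8, which carries a formal negative charge and a hydrogen. In partner B the triple bond runs between C1, which bears a methyl group, and C2, which bears a meta-fluorophenyl ring. Two bonds form, C4-C2 and N8-C1, and a ring of five atoms closes through C4, N9, N8, C1 and C2.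

Where should the two new bonds stand at the transition state? The forecaster reasoned that C4 would be the more nucleophilic end of the dipole. It argued, probably mistakenly, that C2 would be the better acceptor carbon of the alkyne because the aryl ring should delocalize developing charge, an effect that points instead to the far carbon, C1, as the better acceptor. It thought that the methyl group on C1 would push electron density toward C2. The forecaster concluded that C4-C2 should be clearly shorter than N8-C1 at the transition state.

How far along should that point lie? The forecaster expected a strongly exothermic step because a new ring would form. It concluded that the transition state should be early, with both forming bonds still long and both partners only slightly distorted.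

And how high should the barrier be? The forecaster judged the parent dipole very reactive, with a small orbital gap to the alkyne. It assumed that the alkyne would be only modestly activated. It reasoned that the methyl and aryl groups would slow an internal alkyne a little. It pictured a weakly bound complex as the starting point of the climb.

Now the calculation takes over from the structures. How many stages does the path have? The path runs in one stage. The optimised saddle point has C4-C2 at 2.31 Å at the transition state. The forecast of 2.25 Å for C4-C2 came out 0.06 Å too short, which counts as a hit. At the nitrogen end the structure has N8-C1 at 2.42 Å. The forecast of 2.45 Å for N8-C1 came out 0.03 Å too long, which counts as a hit. The finished ring has C4-C2 at 1.43 Å at the product end of the path and N8-C1 at 1.36 Å.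

How far have the bonds come at the saddle point? By bond order is meant the Wiberg bond order in the IAO basis, by charge the IAO charge, at B3LYP-D3(BJ)/def2-SVP. The bond order of C4-C2 at the transition state, 0.23, and that of N8-C1, 0.19, are about the same. C4-C2 has covered 17% of the way to its product bond order at the transition state, and N8-C1 has covered 15% of the way to its product bond order. Inside the partners the saddle point shows N9-N8 with a bond order of 1.49, C4-N9 with a bond order of 2.13 and C2-C1 with a bond order of 2.50. The two forming bonds have made 16% of their change in bond order on average. The blind forecast that the transition state would be early holds: this is an early transition state.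

Which way does charge move between the partners? Partner A has given up 0.04 e of charge at the transition state, and partner B has taken up 0.04 e of charge at the transition state. At the carbon end of the dipole the path starts from C4 with a charge of -0.20 e at the reactant end of the path and reaches C4 with a charge of -0.13 e at the transition state. At its nitrogen end the path starts from N8 with a charge of -0.42 e at the reactant end of the path and reaches N8 with a charge of -0.37 e at the transition state. The frontier orbitals of the two molecules enter next. The calculation places the HOMO of partner A at -6.5 eV at B3LYP-D3(BJ)/def2-SVP and the LUMO of partner A at -0.7 eV at B3LYP-D3(BJ)/def2-SVP. Beside them stand the HOMO of partner B at -6.4 eV at B3LYP-D3(BJ)/def2-SVP and the LUMO of partner B at -1.1 eV at B3LYP-D3(BJ)/def2-SVP. The gap from the HOMO of partner A to the LUMO of partner B at B3LYP-D3(BJ)/def2-SVP, 5.4 eV, is smaller than the gap from the HOMO of partner B to the LUMO of partner A at B3LYP-D3(BJ)/def2-SVP, 5.7 eV.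

What does it cost to bring the partners into the shape of the saddle point? Here the level is ωB97M-V/def2-TZVP//B3LYP-D3(BJ)/def2-SVP in the gas phase, energies are told in electronic energy and a barrier is measured from the complex of the two partners, save where something else is named. The electronic distortion energy of partner B at B3LYP-D3(BJ)/def2-SVP in the gas phase, 8.4 kcal/mol, is smaller than that of partner A, 11.0 kcal/mol. The two partners then meet with an electronic interaction energy of -11.1 kcal/mol between the two distorted partners at the transition state at B3LYP-D3(BJ)/def2-SVP in the gas phase. For the whole step there is a reaction energy that comes to -104.8 kcal/mol between the minima at the two ends of the path, in electronic energy at ωB97M-V/def2-TZVP//B3LYP-D3(BJ)/def2-SVP in the gas phase.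

How high is the climb from the complex of the two partners? With the saddle point and the minima on both sides kept as optimised at B3LYP-D3(BJ)/def2-SVP, the barrier in electronic energy above the complex of the two partners in the gas phase comes to 14.6 kcal/mol at B3LYP-D3(BJ)/def2-SVP, 15.9 kcal/mol at M06-2X/6-311+G(d,p), 16.8 kcal/mol at M06-2X/def2-TZVP, 16.7 kcal/mol at ωB97X-D/def2-SVP and 15.4 kcal/mol at ωB97M-V/def2-TZVP. The blind forecast of 14.0 kcal/mol for the barrier in electronic energy above the complex of the two partners at ωB97M-V/def2-TZVP//B3LYP-D3(BJ)/def2-SVP in the gas phase came out 1.4 kcal/mol too low, which counts as a hit.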